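A forecaster facing this step could see the drawn structures, the list of bonds that change, the level and the medium. Every number of the calculation stayed hidden. The drawing is `O=[C:2]1[CH2:9][C:8](c2cccc(F)c2)=[C:3](Cl)[CH2:1][O:6]1>>O=[C:2]=[O:6].Fc1cccc([C:8](=[CH2:9])[C:3](Cl)=[CH2:1])c1`. The step drawn here, read from left to right, is a retro-hetero-Diels-Alder loss of carbon dioxide from a 3,6-dihydro-2-pyranone to a diene.

The reactant `O=[C:2]1[CH2:9][C:8](c2cccc(F)c2)=[C:3](Cl)[CH2:1][O:6]1` has a six-membered ring that holds one ring oxygen and a carbonyl group. Reading round the ring from the carbonyl carbon C2, one meets the methylene carbon C9, then C8 with its fluorophenyl group, then C3 with its chlorine, then the methylene carbon C1 and finally O6, which closes the ring back to C2. The ring double bond joins C8 and C3. Two bonds break, C9-C2 and C1-O6. C9-C8 and C3-C1 each rise to a double bond, C8-C3 drops to a single bond, and O6-C2 rises to a double bond. The fragments that leave the ring are `O=C=O` and the diene `[CH2:1]=[C:3](Cl)[C:8](=[CH2:9])c1cccc(F)c1`, in which C9 and C1 are the two methylene ends.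

The forecaster reasoned that the stability of carbon dioxide would drive the loss of that molecule, yet it judged that reorganising the electrons of the ring would still cost energy. The forecaster mistakenly reasoned that the fluorophenyl group on C8 would delocalize electron density arising at C9 during the stretching of C9-C2; such density can spread to C3, but not into a group on C8, the middle carbon of that allyl unit. It reasoned, probably wrongly, that the chlorine on C3 would ease the lengthening of C1-O6, which the chlorine's inductive pull is more likely to hinder. Both supposed effects were expected to help the barrier only by small amounts. The forecaster inferred a single value for the barrier from these costs and helps.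

For the geometry, the forecaster argued that a cycloaddition of a carbonyl partner would form the carbon-carbon bond ahead of the carbon-oxygen bond. Read in reverse, C1-O6 should then be the more broken bond at the saddle point, and C9-C2 should stay slightly shorter. Both bonds were expected to stretch well beyond normal single bonds, and the fragments should still be clearly bound at that point. The forecaster assumed an exergonic reaction with fragments still bound at the saddle point, and it concluded that the transition state would be central.

The calculation starts from a ring with C9-C2 at 1.52 Å at the reactant end of the path and C1-O6 at 1.42 Å. The carbon-carbon bond that breaks then appears as C9-C2 at 1.73 Å at the transition state. The forecast of 2.10 Å for C9-C2 is 0.37 Å longer than the calculated value. For the carbon-oxygen bond that breaks, the optimised structure has C1-O6 at 2.23 Å. The forecast of 2.15 Å for C1-O6 is 0.08 Å shorter than the calculated value and counts as a hit.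

How high does the saddle point lie? Energies are given in electronic energy at ωB97M-V/def2-TZVP//B3LYP-D3(BJ)/def2-SVP in the gas phase, unless something else is named, and a barrier is counted from the minimum at the reactant end of the path. The calculation assigns the step a reaction energy in electronic energy between the minima at the two ends of the path at ωB97M-V/def2-TZVP//B3LYP-D3(BJ)/def2-SVP in the gas phase that comes to -1.8 kcal/mol. To reach the saddle point the molecule faces a barrier in electronic energy above the minimum at the reactant end of the path at ωB97M-V/def2-TZVP//B3LYP-D3(BJ)/def2-SVP in the gas phase that comes to 45.5 kcal/mol. The blind forecast of 34.0 kcal/mol for the barrier in electronic energy above the minimum at the reactant end of the path at ωB97M-V/def2-TZVP//B3LYP-D3(BJ)/def2-SVP in the gas phase lies 11.5 kcal/mol under the calculated value.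

How far has each bond travelled at that point? By bond order is meant the Wiberg bond order in the IAO basis, by charge the IAO charge, at B3LYP-D3(BJ)/def2-SVP. The bond order of C1-O6 at the transition state, 0.27, is smaller than that of C9-C2, 0.65. The four carbons of the coming diene are linked by C9-C8 with a bond order of 1.23 at the transition state, C8-C3 with a bond order of 1.32 and C3-C1 with a bond order of 1.51. The departing carbon dioxide unit has O6-C2 with a bond order of 1.51. The ring oxygen appears as O6 with a charge of -0.33 e at the reactant end of the path and as O6 with a charge of -0.43 e at the transition state. Its partner in the breaking bond appears as C1 with a charge of -0.05 e at the reactant end of the path and as C1 with a charge of -0.12 e at the transition state. C9-C2 has covered 32% of the way to its product bond order, and C1-O6 has covered 72% of the way to its product bond order. C1-O6 is further along than C9-C2 at the transition state, and along the path C1-O6 changes before C9-C2. The path has a single stage, with a synchronicity of 0.62 at the transition state. On average the two breaking bonds stand at 52% of their change in bond order at the transition state. The blind forecast that the transition state would be central holds: this is a central transition state.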